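Which bonds are made and which are broken in `COC(=O)[C:6]([C:3](C(=O)N(C)C)=[CH2:7])=[N+:1]=[N-:9]>>COC(=O)[C:6]1=[C:3](C(=O)N(C)C)[CH2:7][N:9]=[N:1]1`, what stands at the reacting atoms, and what margin belongs on a further step of this class?

As drawn, from left to right, this step is a 1,5-electrocyclisation of a vinyldiazo compound to a 3H-pyrazole.

C7-N9 is the one bond that forms, and none breaks as drawn. The reactant `[CH2:7]=[C:3](C(=O)N(C)C)[C:6](=[N+:1]=[N-:9])C(=O)OC` is an open chain. Its diazo unit stands on C6, with N1 bound to C6 and N9 at the terminus, and its vinyl unit of C3 and C7 is attached to C6 through C3-C6. N1 carries the formal positive charge and N9 the formal negative charge. C6 bears the methyl ester group, C3 bears the dimethylamide group, and C7 is a methylene end with two hydrogens. The product `COC(=O)[C:6]1=[C:3](C(=O)N(C)C)[CH2:7][N:9]=[N:1]1` is a ring of five members, three carbons and two nitrogens. The terminal nitrogen N9 is now tied to the methylene carbon C7, whose two neighbours are C3 and N9. C3-C6 rises to a double bond, and C7-C3 drops to a single bond. N1 has a single bond to C6, and neither nitrogen bears a formal charge in the product.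

All energies are electronic energies in the gas phase; both levels are run on one set of geometries, from B3LYP-D3(BJ)/def2-SVP; by reaction energy is meant the difference between the reactant and the product, each at its lowest located minimum.

The reaction energy of this step is -3.0 kcal/mol at B3LYP/def2-SVP, -3.2 kcal/mol at B3LYP-D3(BJ)/def2-SVP: a shift of -0.2 kcal/mol.

Among the 97 steps counted for this class, the median shift is +0.4 kcal/mol and eight of ten fall between 0.0 kcal/mol and +0.7 kcal/mol; among those counted, this step lies under that span.

Given a further step of the class, the estimate of the reaction energy at B3LYP-D3(BJ)/def2-SVP is the value at B3LYP/def2-SVP plus 0.4 kcal/mol; the margin is 0.4 kcal/mol, as far as that span reaches from the median; it is the shift's spread that the margin measures: how near either level comes to the true value is another matter.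

This step by the rule: -3.0 kcal/mol plus 0.4 kcal/mol comes to -2.6 kcal/mol, against -3.2 kcal/mol at B3LYP-D3(BJ)/def2-SVP; 0.6 kcal/mol apart, outside the margin.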